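The question is how high the barrier of `C[N:1]([CH:8]=[O:6])[SiH:4](C)C>>C/[N:1]=[CH:8]/[O:6][SiH:4](C)C` stands and what its transition state looks like. At the sight of the structures the forecaster thought that the silicon atom Si4 should expand readily to five coordination.

In `C[N:1]([CH:8]=[O:6])[SiH:4](C)C`, Si4 is bonded to N1 and carries two methyl groups and a hydrogen, while N1 also bears a methyl group and the formyl carbon C8, which is double-bonded to O6. In `C/[N:1]=[CH:8]/[O:6][SiH:4](C)C`, Si4 is bonded to O6 and N1 is double-bonded to C8. As drawn, from left to right, this step is a 1,3-shift of a silyl group from nitrogen to oxygen. Si4-O6 forms and Si4-N1 breaks, N1-C8 rises to a double bond and C8-O6 drops to a single bond.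

The forecaster reasoned that the silicon could be bonded to N1 and O6 at once. It thought that this capacity would keep the barrier down. Acute angles at silicon and at C8 should work against that. The amide unit should be partly disrupted at the transition state. The new imidate unit should be only partly formed there. The forecaster concluded that a barrier should remain. The methyl group on N1 was thought to stabilize the developing imine character slightly, and the formyl hydrogen on C8 was thought to offer no hindrance. From these considerations the forecaster inferred a figure for the barrier.

The forecaster expected Si4-N1 to be stretched at the transition state. It reasoned that Si4-O6 should be of very similar length since silicon should form a nearly symmetric three-center arrangement with two electronegative atoms. The forecaster argued that the amide and imidate forms should be close in energy, and it concluded that the transition state should stand in the middle of the path.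

Now the calculation. The path runs in one stage, and the saddle point has a single imaginary frequency of 221i cm-1. Turning to energies, barriers are counted from the reactant at its lowest located minimum; unless something else is named they are given in electronic energy, in the gas phase, at ωB97M-V/def2-TZVP//B3LYP-D3(BJ)/def2-SVP. For this step the calculation gives a barrier in electronic energy above the reactant at its lowest located minimum at ωB97M-V/def2-TZVP//B3LYP-D3(BJ)/def2-SVP in the gas phase that comes to 17.6 kcal/mol. The blind forecast of 27.0 kcal/mol for the barrier in electronic energy above the reactant at its lowest located minimum at ωB97M-V/def2-TZVP//B3LYP-D3(BJ)/def2-SVP in the gas phase was 9.4 kcal/mol too high. Next comes a reaction energy of 2.5 kcal/mol in electronic energy between the separate, relaxed molecules of the two sides at ωB97M-V/def2-TZVP//B3LYP-D3(BJ)/def2-SVP in the gas phase.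

The geometry is the next matter. For the bond that breaks, the optimised structures have an Si4-N1 distance of 1.80 Å at the reactant end of the path and an Si4-N1 distance of 2.04 Å at the transition state. The forecast of 2.05 Å for Si4-N1 was 0.01 Å too long, which counts as a hit. For the forming bond, the calculation has an Si4-O6 distance of 1.72 Å at the product end of the path and an Si4-O6 distance of 2.00 Å at the transition state. The forecast of 2.05 Å for Si4-O6 was 0.05 Å too long, which counts as a hit.

By bond order is meant the Wiberg bond order in the IAO basis, by charge the IAO charge, at B3LYP-D3(BJ)/def2-SVP. The saddle point carries an Si4-O6 bond order of 0.41 at the transition state and an Si4-N1 bond order of 0.45. Within the nitrogen-carbon-oxygen unit the same structure has an N1-C8 bond order of 1.56 and a C8-O6 bond order of 1.36. On the atoms, the computed values for nitrogen are a charge of -0.43 e on N1 at the reactant end of the path and a charge of -0.35 e on N1 at the transition state. For oxygen they are a charge of -0.47 e on O6 at the reactant end of the path and a charge of -0.51 e on O6 at the transition state. Si4-O6 has made 55% of its change in bond order, and Si4-N1 has made 43% of its change in bond order. On average the two forming and breaking bonds stand at 49% of their change in bond order. The blind forecast that the transition state would be central holds: the transition state is central.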